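Look at the two molecules with me and begin where the forecaster began. The forecaster pictured a cycloaddition in which both new carbon-carbon bonds would be made within one transition state. You can check the bookkeeping on the drawing yourself: `Br[c:9]1o[cH:2][cH:4][cH:3]1.C/[CH:5]=[CH:7]\C#N>>C[C@H:5]1[C@@H:2]2O[C@@:9](Br)([CH:3]=[CH:4]2)[C@H:7]1C#N`. Read off the drawing, C9 carries the bromine, C2 is the other ring carbon next to the oxygen, C5 carries the methyl group and C7 carries the cyano group. C9-C7 forms and C2-C5 forms, and the oxygen ends up as a bridge in the bicyclic product.

What did the forecaster make of the two ends? The forecaster reasoned that the cyano group would pull electrons out of the alkene and that C5 would be its more electrophilic carbon. It reasoned that the bromine would make C9 a poorer nucleophile than C2. The forecaster concluded that C2-C5 should be the shorter of the two new contacts at the saddle point and that C9-C7 should be the longer one.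

And the height of the climb? The forecaster argued that a furan would give up its ring stabilisation reluctantly and that the adduct should be only weakly bound. It thought that the methyl group and the bromine would each add to the cost. The forecaster judged that bonds formed to an uneven but middling extent should place the transition state in the middle of the path.

Now to the computed structure. To fix the names, partner A is `Br[c:9]1[cH:3][cH:4][cH:2]o1`, which bears C2, C3, C4 and C9, and partner B is `C/[CH:5]=[CH:7]\C#N`, which bears C5 and C7. The reacting atoms form a ring of six atoms at the saddle point, in the endo arrangement, and along the path the bonds change in one stage. How long is the contact at the bromine-bearing carbon? The optimised saddle point has C9-C7 at 2.28 Å at the transition state. The forecast of 2.45 Å for C9-C7 was 0.17 Å too long. Turn to the other contact and you find C2-C5 at 1.98 Å. For this bond, the forecast of 2.15 Å for C2-C5 was 0.17 Å too long. The vibration that carries the system over the top is a single imaginary frequency of 543i cm-1.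

How far have the bonds come? A word on terms before you read on: by bond order is meant the Wiberg bond order in the IAO basis, by charge the IAO charge, at B3LYP-D3(BJ)/def2-SVP. In those terms C9-C7 stands at 35% of its change in bond order at the transition state, and C2-C5 stands at 54% of its change in bond order. Put the pair on one scale and the two forming bonds have made 45% of their change in bond order on average. On the position along the path, the blind forecast that the transition state would be central holds: this is a central transition state.

You also want to know which way the electrons move between the two molecules. In the calculation partner A has given up 0.14 e of charge at the transition state, and partner B has taken up 0.14 e of charge at the transition state.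

That leaves the energy, and you need the convention for it: what follows is electronic energy at PBE0-D3(BJ)/def2-TZVP on geometries from B3LYP-D3(BJ)/def2-SVP in the gas phase wherever nothing else is named, with each barrier counted from the separated molecules. What does it cost to bend each molecule into its shape at the saddle point? As the calculation has it, the 22.0 kcal/mol of electronic energy to distort partner A, the 15.0 kcal/mol of electronic energy to distort partner B and the electronic interaction energy of -19.9 kcal/mol between them add up to the barrier of 17.1 kcal/mol in electronic energy above the separated molecules at B3LYP-D3(BJ)/def2-SVP in the gas phase. For the whole reaction the computed value is a -14.2 kcal/mol reaction energy in electronic energy between the separate, relaxed molecules of the two sides at PBE0-D3(BJ)/def2-TZVP//B3LYP-D3(BJ)/def2-SVP in the gas phase. The climb itself comes out as a 16.5 kcal/mol barrier in electronic energy above the separated molecules at PBE0-D3(BJ)/def2-TZVP//B3LYP-D3(BJ)/def2-SVP in the gas phase. The blind forecast of 21.5 kcal/mol for the barrier in electronic energy above the separated molecules at PBE0-D3(BJ)/def2-TZVP//B3LYP-D3(BJ)/def2-SVP in the gas phase was 5.0 kcal/mol too high.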